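The question: what does the step `C[N-:9][N+:1]#[C:7]c1c(F)c(F)c(F)c(F)c1F.FC(F)(F)[N:5]=[CH2:6]>>C[N:9]1[N:1]=[C:7](c2c(F)c(F)c(F)c(F)c2F)[N:5](C(F)(F)F)[CH2:6]1` join, and between which labelled atoms do its bonds change?

The first molecule on the left is built on a chain of three atoms, N9, N1 and C7. A methyl group stands on N9, which carries the formal negative charge. N1, in the middle, carries the formal positive charge and has no substituent. C7 carries a pentafluorophenyl ring, with fluorine on both ring carbons next to the point of attachment. The second molecule has a trifluoromethyl group on N5, and N5 is double-bonded to C6, a methylene end with two hydrogens.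

As drawn, from left to right, this step is a 1,3-dipolar cycloaddition of a nitrile imine to an imine.

The right side is one neutral molecule with a five-membered ring of three nitrogens and two carbons; the ring atoms in order are N9, N1, C7, N5 and C6. Two bonds are new on the product side. C7-N5 forms between the carbon bearing the aryl ring and the nitrogen bearing the trifluoromethyl group, and N9-C6 forms between the nitrogen bearing the methyl group and the methylene carbon. No pair of atoms bonded on the left is separated on the right. N5-C6 drops to a single bond, and C7-N1, triple on the left, is double on the right. The formal charges on N9 and N1 are gone. In the product, C6 has two nitrogen neighbours, and N5 has three carbon neighbours, one of them in the trifluoromethyl group.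

By reaction energy is meant the difference between the separate, relaxed molecules of the two sides; the geometries come from B3LYP-D3(BJ)/def2-SVP and stay the same at both levels; the energies are electronic, in the gas phase. This step's reaction energy is -60.6 kcal/mol at B3LYP-D3(BJ)/def2-SVP and -51.7 kcal/mol at B3LYP-D3(BJ)/def2-TZVP; that is a shift of +8.9 kcal/mol. For this class (56 counted steps), the median shift is +7.8 kcal/mol and eight of ten fall between +6.6 kcal/mol and +9.8 kcal/mol; among those counted, this step lies inside that span. As to a further step of the class, its reaction energy at B3LYP-D3(BJ)/def2-SVP plus 7.8 kcal/mol stands for the one at B3LYP-D3(BJ)/def2-TZVP, allowing 2.0 kcal/mol, as far as that span reaches from the median; the margin tells how well the one level can stand in for the other in this class, not how accurate either is. Worked on this step, -60.6 kcal/mol plus 7.8 kcal/mol makes -52.8 kcal/mol, where B3LYP-D3(BJ)/def2-TZVP gives -51.7 kcal/mol, a gap of 1.1 kcal/mol, inside the margin; taken over unchanged, the value at B3LYP-D3(BJ)/def2-SVP would lie 8.9 kcal/mol from the one at B3LYP-D3(BJ)/def2-TZVP. With the geometries unchanged, a better level, ωB97M-V/def2-TZVP, gives this step a reaction energy of -64.9 kcal/mol.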